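You asked: which end of this dipole bonds to which alkyne carbon, and how high is each barrier?

Let us start from what is drawn. The dipole is `[CH:4]#[N+:1][NH-:2]`. Its C4 carries one hydrogen and is triple-bonded to N1, which bears a formal plus charge. N2 sits on the other side of N1, carries one hydrogen and bears a formal minus charge. The alkyne is `COc1cccc([C:7]#[CH:3])c1`. C3 is the terminal carbon with its one hydrogen. C7 carries the benzene ring, and that ring has a methoxy group in the meta position.

The dipole has two ends, C4 and N2, and the triple bond has two carbons, so there are two ways to pair them. On the substituted carbon at carbon path, C4-C7 forms and N2-C3 forms: `[CH:4]#[N+:1][NH-:2].COc1cccc([C:7]#[CH:3])c1>>COc1cccc(-[c:7]2[cH:4][n:1][nH:2][cH:3]2)c1`. On the substituted carbon at nitrogen path, C4-C3 forms and N2-C7 forms: `[CH:4]#[N+:1][NH-:2].COc1cccc([C:7]#[CH:3])c1>>COc1cccc(-[c:7]2[nH:2][n:1][cH:4][cH:3]2)c1`. Each path closes a five-membered ring from the same five atoms. In the one product C7 stands between C4 and C3, and in the other it stands between N2 and C3.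

Before any number, look at what a forecaster expected from the structures alone. It reasoned that C4 would be the most nucleophilic atom of the dipole. It reasoned that C3 would be the more electrophilic alkyne carbon, and that C7 would be shielded by its ring. The forecaster thought that the meta-methoxy group would leave this polarisation in place. The forecaster judged that pairing C4 with C3 would be the better orbital match. The forecaster expected that the substituted carbon at nitrogen path would have the lower barrier. It guessed a size for the gap between the two barriers, and it assumed that neither partner carried strongly polarising groups.

The setting, unless another is named: electronic energy, ωB97M-V/def2-TZVP//B3LYP-D3(BJ)/def2-SVP, the gas phase, with a barrier measured from the separated molecules. The blind forecast that the substituted carbon at nitrogen path would have the lower barrier holds: the barrier in electronic energy above the separated molecules at ωB97M-V/def2-TZVP//B3LYP-D3(BJ)/def2-SVP in the gas phase on the substituted carbon at carbon path, 9.8 kcal/mol, is higher than that on the substituted carbon at nitrogen path, 8.7 kcal/mol. As for the size of the gap, the blind forecast of 2.0 kcal/mol for the gap by which the substituted carbon at nitrogen path would lie below the other, both barriers taken in electronic energy above the separated molecules at ωB97M-V/def2-TZVP//B3LYP-D3(BJ)/def2-SVP in the gas phase, came out 0.9 kcal/mol too large, which counts as a hit.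

Here is the verdict of the calculation on the two paths. The substituted carbon at nitrogen path is favoured over the substituted carbon at carbon path, of the paths computed: the barrier in electronic energy above the separated molecules at ωB97M-V/def2-TZVP//B3LYP-D3(BJ)/def2-SVP in the gas phase of the substituted carbon at nitrogen path lies 1.1 kcal/mol below that of the substituted carbon at carbon path.

Now let us look inside the two transition states. In both, the reacting atoms form a ring of five atoms. By bond order is meant the Wiberg bond order in the IAO basis, by charge the IAO charge, at B3LYP-D3(BJ)/def2-SVP. How far have the new bonds come? The transition state is early in both paths. Take the substituted carbon at carbon path: C4-C7 has made 17% of its change in bond order at the transition state of the substituted carbon at carbon path, and N2-C3 has made 17% of its change in bond order. C4-C7 and N2-C3 are about equally far along at the transition state of the substituted carbon at carbon path. Now the substituted carbon at nitrogen path: C4-C3 has made 18% of its change in bond order at the transition state of the substituted carbon at nitrogen path, and N2-C7 has made 13% of its change in bond order.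

What about the charges on the two ends of the dipole? The two paths are about the same in the charge on C4 and the charge on N2, all at the transition state. Look next at the alkyne carbons, C7 and C3. The calculation places -0.06 e on C7 at the transition state of the substituted carbon at carbon path and -0.20 e on C3. The same two atoms then show -0.03 e on C7 at the transition state of the substituted carbon at nitrogen path and -0.23 e on C3.

Two comparisons finish the answer, one on the barriers and one on the products. The barrier in electronic energy above the separated molecules at B3LYP-D3(BJ)/def2-SVP in the gas phase on the substituted carbon at nitrogen path, 5.5 kcal/mol, is lower than that on the substituted carbon at carbon path, 7.4 kcal/mol. And the two products? The reaction energy in electronic energy between the separate, relaxed molecules of the two sides at ωB97M-V/def2-TZVP//B3LYP-D3(BJ)/def2-SVP in the gas phase on the substituted carbon at nitrogen path, -111.7 kcal/mol, is lower than that on the substituted carbon at carbon path, -110.4 kcal/mol.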